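Looking at `CO[c:9]1o[cH:1][cH:4][cH:6]1.C1COC(C[CH:2]=[O:3])O1>>CO[C@@:9]12O[C@@H:1]([CH:4]=[CH:6]1)[O:3][C@@H:2]2CC1OCCO1`, the forecaster thought at once of the methoxy group on C9 and of the end of the ring that it should activate. As drawn, from left to right, this step is a hetero-Diels-Alder reaction of a diene with a heterodienophile. Partner A is `CO[c:9]1[cH:6][cH:4][cH:1]o1`, which bears C1, C4, C6 and C9, and partner B is `[O:3]=[CH:2]CC1OCCO1`, which bears C2 and O3.

Let us read the drawing slowly, as we would at the board. C9 carries the methoxy group and sits beside the ring oxygen, and C1 is the other carbon beside that oxygen. C2 is the aldehyde carbon and O3 is its oxygen, and a methylene links C2 to the five-membered ring with two oxygens. Two bonds form, C9-C2 and C1-O3, and they close a six-membered ring of C9, C6, C4, C1, O3 and C2. The ring oxygen of partner A ends up bridging C9 and C1. In the drawn product C6-C4 rises to a double bond, while C9-C6, C4-C1 and C2-O3 each drop to a single bond.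

Now we follow the forecaster's reasoning. The forecaster reasoned, mistakenly, that the methoxy group would make C9 the most nucleophilic end of partner A, when in fact it makes the far end, C1, the most nucleophilic. C2 was expected to be the electrophilic end of partner B. From this the forecaster expected a short C9-C2 distance at the transition state, wrongly supposing that the methoxy group should help to carry positive charge developing at that end, whereas bonding at C9 would put that charge on C6, C1 and the ring oxygen. The forecaster argued that the carbonyl oxygen would be a poor partner until the carbon-carbon bond had largely formed, and that C1-O3 would stay long and loosely engaged. The forecaster concluded that the transition state should be central overall, since one bond would be nearly made while the other would be barely begun. For the climb, the forecaster reasoned that partner A would have to give up the stabilisation of its ring. An aliphatic aldehyde without a catalyst should be a weak partner, and the methoxy group should offset part of that cost.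

So let us go to the calculation and take one question at a time. The saddle point we are looking at is the exo one, its reacting atoms form a ring of six, and it has a single imaginary frequency of 556i cm-1. The path runs in one stage.

We begin with the two distances. The optimised structure has C9-C2 at 1.93 Å at the transition state: the forecast of 2.05 Å for C9-C2 was 0.12 Å too long, which counts as a hit. For scale, the board also gets C9-C2 at 1.58 Å at the product end of the path. Across the ring, the oxygen side has C1-O3 at 1.97 Å at the transition state. The forecast of 2.60 Å for C1-O3 was 0.63 Å too long. Beside it we write C1-O3 at 1.44 Å at the product end of the path.

Distances alone leave us wanting a second measure, so we define one: the bond orders are of Wiberg's kind, in the IAO basis and the charges are IAO charges, at B3LYP-D3(BJ)/def2-SVP. C9-C2 has covered 58% of the way to its product bond order at the transition state, and C1-O3 has covered 43% of the way to its product bond order. On average the two forming bonds stand at 50% of their change in bond order, and the computed structure has a synchronicity of 0.85 at the transition state. In the motion across the saddle, C9-C2 makes up 60% of the stretching of the two forming bonds in the imaginary mode, and C1-O3 makes up 40% of the stretching of the two forming bonds in the imaginary mode.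

What about the bonds that were there from the start? Around the ring of partner A we note a bond order of 1.61 for C6-C4 at the transition state, a bond order of 1.16 for C9-C6 and a bond order of 1.24 for C4-C1. The aldehyde has a bond order of 1.34 for C2-O3. The blind forecast that the transition state would be central holds: the transition state is central.

Next we turn to charge. Partner A has given up 0.29 e of charge at the transition state, and partner B has taken up 0.29 e of charge at the transition state. On the aldehyde carbon we write 0.28 e on C2 at the reactant end of the path, and then 0.11 e on C2 at the transition state. On its oxygen we write -0.39 e on O3 at the reactant end of the path, and then -0.48 e on O3 at the transition state.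

That leaves the energies, and we need to fix our convention: unless something else is named, an energy here is an electronic energy at ωB97X-D/def2-TZVP on geometries from B3LYP-D3(BJ)/def2-SVP in the gas phase and a barrier is counted from the separated molecules. Between the two sides of the drawn equation stands a reaction energy of 1.9 kcal/mol at ωB97X-D/def2-TZVP//B3LYP-D3(BJ)/def2-SVP in the gas phase, in electronic energy, between the separate, relaxed molecules of the two sides.

What do the two partners pay at the saddle point? The electronic distortion energy of partner A at B3LYP-D3(BJ)/def2-SVP in the gas phase, 31.7 kcal/mol, is larger than that of partner B, 19.4 kcal/mol. Set against that distortion, the calculation has an electronic interaction energy of -25.8 kcal/mol between the two distorted partners at the transition state at B3LYP-D3(BJ)/def2-SVP in the gas phase.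

Now we write down the climb itself. One figure for it is a 25.2 kcal/mol barrier at B3LYP-D3(BJ)/def2-SVP in the gas phase, in electronic energy, above the separated molecules. The second figure on the board is a 30.6 kcal/mol barrier at ωB97X-D/def2-TZVP//B3LYP-D3(BJ)/def2-SVP in the gas phase, in electronic energy, above the separated molecules. The blind forecast of 24.0 kcal/mol for the barrier in electronic energy above the separated molecules at ωB97X-D/def2-TZVP//B3LYP-D3(BJ)/def2-SVP in the gas phase was 6.6 kcal/mol too low. With the geometries unchanged, a better level, ωB97M-V/def2-TZVP, gives this step a reaction energy of -3.0 kcal/mol. In electronic energy the step is therefore downhill, not uphill.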